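Two bonds have to change in `CC(O)[N+:6](C)([O-:2])[CH3:3]>>CC(O)[N:6](C)[O:2][CH3:3]`: C3-O2 forms and C3-N6 breaks. The steps classed with this one are steps that start from one molecule, taken from a public data set and computed anew; they share one pattern of bonds with it: a carbon-oxygen bond forms and a carbon-nitrogen bond breaks. The sorting looks at the changing bonds and at which of them share an atom, at nothing beyond in the molecule; the members hold up to 10 non-hydrogen atoms. The reactant `CC(O)[N+:6](C)([CH3:3])[O-:2]` is an amine oxide, drawn with a formal positive charge on N6 and a formal negative charge on O2; these two charges cancel, and the molecule is neutral overall. N6 is a quaternary nitrogen with four substituents: O2, the methyl carbon C3, a second methyl group, and a carbon that bears a hydroxyl group, a methyl group and one hydrogen. O2 is a terminal oxygen, bonded to N6 and to no other atom. C3 bears three hydrogens, and N6 is its one bonding partner among the heavier atoms. The methyl group at C3 therefore changes partner between two atoms that are directly bonded to each other. Reactant and product are isomers. The product `[CH3:3][O:2][N:6](C)C(C)O` is a neutral alkoxyamine: the new bond makes O2 the oxygen of a methoxy group on N6, N6 now bears three substituents, and neither N6 nor O2 carries a formal charge. Barriers from the minimum at the reactant end of the path, in electronic energy, in the gas phase, on geometries optimised at B3LYP-D3(BJ)/def2-SVP. +1.2 kcal/mol: by so much this step's barrier moves from B3LYP-D3(BJ)/def2-SVP, 62.3 kcal/mol, to ωB97M-V/def2-TZVP, 63.5 kcal/mol. In its class, 145 steps computed alike, the same change comes to +0.6 kcal/mol in the median and to between -2.4 kcal/mol and +2.8 kcal/mol in eight of ten: this step lies inside that span. The class's median move, +0.6 kcal/mol, is smaller than the allowance, so it is the allowance that counts; the barrier at ωB97M-V/def2-TZVP of a next step computed alike is estimated by its barrier at B3LYP-D3(BJ)/def2-SVP with the class's median added, give or take 3.0 kcal/mol: it held in eight of ten or more of these steps. This step's own barriers, 62.3 kcal/mol at B3LYP-D3(BJ)/def2-SVP and 63.5 kcal/mol at ωB97M-V/def2-TZVP, differ by 1.2 kcal/mol; with the median added the sum reads 62.9 kcal/mol and misses by 0.6 kcal/mol: within the allowance. This step is one of the 145 steps counted.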